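Start with what the drawing shows. The reactant `C=[C:5]1C[CH:6]=[CH:7][O:8][O:2]1` is a six-membered ring that holds two neighbouring oxygens, O2 and O8. C5 sits next to O2 and carries a methylene group outside the ring. One ring carbon away comes C6, joined to C7 by a double bond, and C7 is attached to O8. In the product `C=[C:5]1C[C@H:6]1/[CH:7]=[O+:8]\[O-:2]` the peroxide ring is gone. C5-C6 forms, and that closes a three-membered carbon ring which keeps the methylene group on C5. C5-O2 breaks, so O2 ends as the negatively charged end of a chain that runs from C7 through a positively charged O8. C7-C6 drops to a single bond, and C7-O8 rises to a double bond. The oxygen-oxygen link is drawn on both sides of the arrow.

What would one expect from these drawings alone? The forecaster reasoned that C5-O2 should be cheap to stretch, since it stands beside the peroxide link and the methylene group could spread out whatever character develops at C5, but this last premise is mistaken: C5-O2 is a vinylic bond, orthogonal to that group's π system. It thought the new carbon-carbon bond would come harder, because a three-membered ring has to be made. The forecaster therefore expected C5-O2 to change before C5-C6. The forecaster expected that the path would run in two stages. The forecaster judged that a product with a small ring and separated charges should lie high, so that the transition state would be late. For the barrier it expected help from the supposedly weakened departing bond, and it guessed accordingly.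

Now to the calculation. Two conventions come ahead of the numbers: energies are given in electronic energy at B3LYP-D3(BJ)/def2-SVP in the gas phase, unless something else is named, and a barrier is counted from the minimum at the reactant end of the path. Also, the bond orders are of Wiberg's kind, in the IAO basis and the charges are IAO charges.

The thing to watch along the path is the pair of bonds at C5, the one to C6 and the one to O2. A point near the middle of the stretch shows both in one view: 51% into the stretch of the path in which the bonds change, the electronic energy at B3LYP-D3(BJ)/def2-SVP in the gas phase stands at 63.1 kcal/mol above the minimum at the reactant end of the path; C5-C6 is 1.77 Å long (bond order 0.50), C5-O2 is 1.81 Å long (0.56). For each bond there is also a midpoint of its own. C5-C6 is half changed at 49% of the stretch of the path in which the bonds change, and C5-O2 is half changed at 54% of that stretch. On the sequence of the two, the blind forecast that C5-O2 would change before C5-C6 along the path stays open: the calculation does not settle it. Concerning the shape of the path, the forecast that the path would run in two stages does not hold: the path has a single stage.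

Where does the top of the hill lie? The transition state lies at 63% of the stretch of the path in which the bonds change. The blind forecast that the transition state would be late holds: judged by how far the bond changes have come, the transition state is late.

How high is that top? The path itself shows a barrier in electronic energy above the minimum at the reactant end of the path at B3LYP-D3(BJ)/def2-SVP in the gas phase that comes to 65.3 kcal/mol. A single-point check on the same geometries yields a barrier in electronic energy above the minimum at the reactant end of the path at ωB97M-V/def2-TZVP//B3LYP-D3(BJ)/def2-SVP in the gas phase that comes to 67.3 kcal/mol. As to the height, the blind forecast of 34.0 kcal/mol for the barrier in electronic energy above the minimum at the reactant end of the path at B3LYP-D3(BJ)/def2-SVP in the gas phase was 31.3 kcal/mol too low.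

What remains is the product end of the stretch, where the three-membered ring and the open chain of C7, O8 and O2 can be inspected: 100% into the stretch of the path in which the bonds change, the electronic energy at B3LYP-D3(BJ)/def2-SVP in the gas phase stands at 57.2 kcal/mol above the minimum at the reactant end of the path; C5-C6 is 1.52 Å long (bond order 0.89), C5-O2 is 2.30 Å long (0.10).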